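`C[N@+:9](c1ccc([N+](=O)[O-])cc1)([CH2:7][C:3]#[CH:4])[O-:8]>>C[N:9](c1ccc([N+](=O)[O-])cc1)[O:8][CH:4]=[C:3]=[CH2:7]`

`C[N@+:9](c1ccco1)([CH2:7][C:3]#[CH:4])[O-:8]>>C[N:9](c1ccco1)[O:8][CH:4]=[C:3]=[CH2:7]`

The two reactions drawn here belong to one class: read from left to right, each is a [2,3] shift of propargylamine N-oxides to O-allenyl hydroxylamines.

The single change between the two structures is the group on N9: a 4-nitrophenyl group in the 4-nitrophenyl member, a 2-furyl group in the 2-furyl member. The six-carbon benzene ring of the 4-nitrophenyl group bears its nitro group opposite the point of attachment. The 2-furyl group is a five-membered ring of four carbons and one oxygen, attached through a carbon next to that oxygen. In each reactant N9 carries a formal positive charge and four substituents: the changed group, a methyl group, O8 with a formal negative charge, and a propargyl chain, whose methylene carbon C7 is joined through C3 to the terminal alkyne carbon C4. The same bonds change in both reactions. C4-O8 forms, and C7-N9 breaks. Along the chain, C3-C7 rises to a double bond and C4-C3 drops to a double bond. The changed group sits directly on N9, the atom at which C7-N9 breaks, and it stays bonded to N9 in the product. In each product a neutral N9 bears that group, the methyl group and O8. O8 is bonded to C4 of an allene chain made up of C4, C3 and C7, with C7 as its methylene end. Neither formal charge remains.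

The zero of both barriers is the reactant at its lowest located minimum; every barrier below is an electronic energy at B3LYP-D3(BJ)/def2-SVP; one set of geometries, from the gas phase, serves both media; which barrier is the lower is said only for gaps over 1.0 kcal/mol. The 4-nitrophenyl member comes to a barrier of 11.9 kcal/mol in the gas phase, the 2-furyl member to one of 10.8 kcal/mol: the two lie 1.1 kcal/mol apart, and the 2-furyl member has the lower barrier. The barriers in a conductor-like polarizable continuum model of acetonitrile are 13.2 kcal/mol for the 4-nitrophenyl member and 13.5 kcal/mol for the 2-furyl member; the gap, 0.3 kcal/mol, is too close to call. From the gas phase to the conductor-like model of acetonitrile the 4-nitrophenyl member's barrier moves by +1.3 kcal/mol and the 2-furyl member's by +2.7 kcal/mol; with its sign, as the 2-furyl member's barrier less the 4-nitrophenyl member's, the gap reads -1.1 kcal/mol and then +0.3 kcal/mol: a move of 1.4 kcal/mol. For the 46 pairs counted in this class, which 36 reactions make up, the median size of a barrier's move is 2.7 kcal/mol, that of a gap's move 0.4 kcal/mol; 0.7 kcal/mol or less is the move of eight gaps in ten; 18 of the pairs have a gap that is called in the gas phase: in the conductor-like model of acetonitrile the order is kept in 14 of these, turned round in none and too close to call in 4; the class's count takes in this pair too. As for a further pair of this class, carry the gap over from the gas phase to the conductor-like model of acetonitrile unchanged and allow 0.7 kcal/mol, which covers eight cases of ten; a single barrier is another matter: its median move, 2.7 kcal/mol, is at least twice the gap's, 0.4 kcal/mol; the 0.7 kcal/mol comes from the spread of the gaps' moves and says nothing of the error of the continuum model. Worked on this pair: a move of 1.4 kcal/mol, beyond the allowance of 0.7 kcal/mol; the 2-furyl member has the lower barrier in the gas phase; in the conductor-like model of acetonitrile the two are too close to call.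

How often such an estimate holds was counted on some computed cases of the class; for further cases it may hold less often.

Outside that comparison, on the same geometries, the more reliable ωB97M-V/def2-TZVP gives gas-phase barriers of 21.5 kcal/mol for the 4-nitrophenyl member and 21.1 kcal/mol for the 2-furyl member.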